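`CS[C@H]1[C@H](C)[C@@H:4]2[CH:6]=[CH:3][C@H:9]1[C:7](=O)[O:5]2>>O=[C:7]=[O:5].CS[C@H]1[C@H](C)[CH:4]=[CH:6][CH:3]=[CH:9]1`

`C[C@H]1[C@H](C=O)[C@@H:9]2[C:7](=O)[O:5][C@H:4]1[CH:6]=[CH:3]2>>O=[C:7]=[O:5].C[C@H]1[C@H](C=O)[CH:9]=[CH:3][CH:6]=[CH:4]1`

Taken from left to right as drawn, each of the two reactions is a retro-Diels-Alder loss of carbon dioxide from the bicyclic adduct of a 2-pyrone and an alkene.

The methylthio member and the formyl member share one skeleton: a six-membered carbon ring with one double bond, spanned by a two-atom ester bridge. On the left-hand side of each reaction stands that bicyclic adduct, a single molecule. On the right-hand side stand two molecules: carbon dioxide and a cyclohexadiene. The atom labels mean the same thing in both drawings, so the bond changes can be told once for both. C9-C7 and C4-O5 break, and the right-hand ring has no bridge. O5-C7 rises to a double bond, so C7 carries two double bonds to oxygen on the right-hand side. C9-C3 rises to a double bond, C6-C4 rises to a double bond, and C3-C6 drops to a single bond. The changed group stands on the unlabelled ring carbon bonded to C9: a methylthio group in the methylthio member, a formyl group in the formyl member. On the left-hand side, that puts the group next to the bridgehead C9. On the right-hand side, it stands next to C9 at one end of the diene. Neither group is on an atom whose bonds change.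

The reaction energies compared are electronic ones, from the single level B3LYP-D3(BJ)/def2-SVP; in the solvent model no structure is relaxed again: reactants and products stand as optimised in the gas phase; a reaction energy is, for both members, the difference between the separate, relaxed molecules of the two sides, left-hand side subtracted from right-hand side; which member has the lower, that is the more negative, reaction energy is said only for differences above 1.0 kcal/mol.

Taken in the gas phase, the reaction energy is -4.9 kcal/mol in the methylthio member's case and -3.7 kcal/mol in the formyl member's: the methylthio member is lower in reaction energy by 1.2 kcal/mol.

The methylthio member's reaction energy in a conductor-like polarizable continuum model of toluene amounts to -3.2 kcal/mol, the formyl member's to -1.7 kcal/mol; the two differ by 1.5 kcal/mol, with the methylthio member the lower.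

On paper, the formyl member's reaction forwards and the methylthio member's backwards add up to an exchange, whose energy is the formyl member's reaction energy less the methylthio member's.

Between the gas phase and the conductor-like model of toluene the shifts in reaction energy are +1.7 kcal/mol for the methylthio member, +2.0 kcal/mol for the formyl member; the difference was +1.2 kcal/mol and becomes +1.5 kcal/mol: a change of 0.3 kcal/mol.

For 107 counted pairs from 109 reactions of the class, by size, reaction energies shift by 1.9 kcal/mol in the median and differences change by 0.3 kcal/mol; eight in ten differences change by no more than 0.5 kcal/mol; ranking is possible in the gas phase for 50 pairs: in the conductor-like model of toluene the ranking comes out the same in 45, opposite in none, too close to call in 5; this pair is one of the pairs counted for the class.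

If a pair is a new one of this class, the difference in the gas phase serves as the estimate in the conductor-like model of toluene, to within 0.5 kcal/mol eight times out of ten; the lower member stays the lower in 45 of 50 pairs that can be ranked; a difference changes by 0.3 kcal/mol in the median, a reaction energy on its own shifts by 1.9 kcal/mol: at least twice as much; whether the continuum model is right in itself, these counts do not say.

The rule, applied to this pair, misses by 0.3 kcal/mol, within the 0.5 kcal/mol allowed; the methylthio member stays the lower member, in the gas phase and in the conductor-like model of toluene.

How often such an estimate holds was counted on some computed cases of the class; for further cases it may hold less often.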